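`CC[C@@H:8](C)[C:9](=O)[N:4]=[N+:1]=[N-:3]`

Start with what hangs where. C8 carries a methyl group, an ethyl group, one hydrogen and the carbonyl carbon C9, and it is a stereocentre as drawn. So the alkyl part is a sec-butyl group, attached through C8. C9 carries the carbonyl oxygen, and its third neighbour is N4. N4 opens a straight chain of three nitrogens, N4, N1 and N3, drawn with two double bonds, a formal plus on N1 and a formal minus on N3. The whole reactant is one small molecule, `CC[C@@H:8](C)[C:9](=O)[N:4]=[N+:1]=[N-:3]`. The methyl and ethyl groups sit on a reacting atom, C8, and the carbonyl oxygen sits on another, C9.

The reaction as drawn is `CC[C@@H:8](C)[C:9](=O)[N:4]=[N+:1]=[N-:3]>>CC[C@@H:8](C)[N:4]=[C:9]=O.[N:1]#[N:3]`. In this one step, C8-N4 forms, C8-C9 breaks and N4-N1 breaks. So the sec-butyl group moves from carbon to the neighbouring nitrogen, and the two outer nitrogens leave. C9-N4 rises to a double bond, and N1-N3 rises to a triple bond.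

Two molecules come out. The first is the isocyanate `CC[C@@H:8](C)[N:4]=[C:9]=O`. Its C8 still holds the methyl group, the ethyl group and the hydrogen, with N4 in the place that C9 held, and the drawing keeps the same stereo mark at C8. N4 now stands between C8 and C9, and C9 is the middle carbon of a chain of nitrogen, carbon and oxygen, still carrying the oxygen it started with. The second molecule is dinitrogen, `[N:1]#[N:3]`, made of N1 and N3.

For this reaction's class there is a card, counted over 34 reactions that we computed ourselves; as drawn, each is a Curtius rearrangement, and each has a path that joins its two ends; all of them start from an acyl azide in which a secondary carbon shifts (Curtius). The level is ωB97M-V/def2-TZVP//B3LYP-D3(BJ)/def2-SVP in the gas phase, the energies are electronic, and a barrier counts from the minimum at the reactant end of the path. The card's median barrier is 26.5 kcal/mol, and eight of ten of its barriers lie between 25.7 kcal/mol and 29.6 kcal/mol. With each member left out in turn, the median of the others misses its barrier by 1.1 kcal/mol on the mean and comes within two kcal/mol for 79% of them. The card's estimate for this reaction, made without it, comes to 26.6 kcal/mol. Its calculated barrier is 26.1 kcal/mol. This barrier lies inside the span in which eight of ten of the card's barriers lie. The estimate missed by 0.5 kcal/mol, too high; that is smaller than the card's mean error of 1.1 kcal/mol. At the saddle point, C8-N4 measures 2.19 Å to 2.26 Å in eight of ten of the card's reactions, 2.20 Å by the card's estimate and 2.20 Å in the calculation; C8-C9 measures 1.60 Å to 1.64 Å in eight of ten of the card's reactions, 1.60 Å by the card's estimate and 1.60 Å in the calculation; N4-N1 measures 1.75 Å to 1.81 Å in eight of ten of the card's reactions, 1.79 Å by the card's estimate and 1.79 Å in the calculation. Judged by how far the bond changes have come, the transition state is early.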